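We start at the reactant end of the path, before any bond has started to change. The reaction as drawn is `COC(OC)[C@@:1]1(C)[CH2:9][C:4](=O)[O:3]1>>COC(OC)[C:1](C)=[O:3].O=[C:4]=[CH2:9]`.

The step drawn here, read from left to right, is a [2+2] cycloreversion of a beta-lactone to a ketene and a carbonyl compound.

What does the reactant hold? It is one molecule, `COC(OC)[C@@:1]1(C)[CH2:9][C:4](=O)[O:3]1`, built around a ring of four atoms: C1, C9, C4 and O3. Going round the ring, C1 is bonded to C9, C9 to C4, C4 to O3, and O3 back to C1.

What sits on these four atoms? C1 bears a methyl group and a dimethoxymethyl group, and it carries no hydrogen. As drawn, it is a stereocentre with a defined configuration. The carbon of the dimethoxymethyl group stands next to C1 and holds two methoxy groups and one hydrogen. C9 is a plain methylene, with two hydrogens and no other group. C4 bears a carbonyl oxygen outside the ring. O3 has its two ring bonds and nothing else.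

Which bonds change? Two ring bonds break, C9-C1 and O3-C4, and these two share no atom. The other two ring bonds stay in place and change their order: C9-C4 rises to a double bond, and C1-O3 rises to a double bond. The ring is gone at the product end, and two separate molecules stand in its place.

What are those two molecules? C1 and O3 end up as the carbonyl group of a ketone, `COC(OC)[C:1](C)=[O:3]`, in which C1 still carries its methyl group and its dimethoxymethyl group. With its double bond to O3, C1 has ceased to be a stereocentre. C9 and C4 end up in ketene, `[CH2:9]=[C:4]=O`, where C9 is the methylene end and C4 keeps the carbonyl oxygen that it had in the ring. Every atom of the reactant is found in one of these two products.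

Energies are electronic, at B3LYP-D3(BJ)/def2-SVP in the gas phase, counted from the minimum at the reactant end of the path; how far a bond has come means the share made of its change in Wiberg bond order between the path's two ends. This step's barrier is 52.1 kcal/mol and its reaction energy +25.0 kcal/mol. The saddle point in numbers: C9-C1 2.36 Å (bond order 0.30) and O3-C4 1.67 Å (bond order 0.54). There the two breaking bonds have come 59% of their way on the mean; in its class, 143 steps computed alike, the median is 62% and eight of ten lie between 55% and 68%: this step lies inside that span. Of these steps the half with a reaction energy of +25.4 kcal/mol or under has its saddle points at a median of 57%, the other half at 65%: in this class the bonds have come less far at the saddle points of the less uphill steps; this step is of the less uphill half. Beside two other classes computed alike, from the most downhill on, each with its median reaction energy and the median of how far the bonds have come at its saddle points: a 1,3-dipolar cycloaddition of a nitrile ylide to an alkyne, 46 steps: -91.5 kcal/mol, 16%; a 1,3-dipolar cycloaddition of a sulfine (a thiocarbonyl oxide) to an alkene, 299 steps: -30.6 kcal/mol, 37%; this step's class, 143 steps: +25.4 kcal/mol, 62%. A next step of this step's class has 7 points to allow for around the class's median: eight of ten or more of its steps keep within that; less far the less uphill that next step is. At the more reliable ωB97M-V/def2-TZVP the median reaction energy for the 1,3-dipolar cycloaddition of a sulfine to an alkene would be about -27 kcal/mol in place of -30.6 kcal/mol.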